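I start where the forecaster started. The forecaster pictured a ring closing in one sweep, with a four-carbon chain adding across an alkene. I keep that in mind and look at the atoms myself.

Let me name things. In the labelled reaction `CS/[CH:1]=[CH:7]/[CH:5]=[CH2:9].O=C(C(F)(F)F)[CH:8]=[CH2:3]>>CS[C@H:1]1[CH:7]=[CH:5][CH2:9][C@H:8](C(=O)C(F)(F)F)[CH2:3]1`, partner A is `[CH2:9]=[CH:5]/[CH:7]=[CH:1]/SC`, which bears C1, C5, C7 and C9, and partner B is `[CH2:3]=[CH:8]C(=O)C(F)(F)F`, which bears C3 and C8. The methylthio group sits on C1. The trifluoroacetyl group sits on C8. C3 and C9 are methylene ends. I read the changes off the drawing. C9-C8 forms. C1-C3 forms. C5-C7 rises to a double bond. C9-C5 drops to a single bond. C7-C1 drops to a single bond. C8-C3 drops to a single bond. The product is `CS[C@H]1C=CC[C@H](C(=O)C(F)(F)F)C1`, a ring of six atoms as drawn.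

Now the forecast, step by step. The forecaster reasoned that the sulfur lone pair would push electron density toward the far end of the chain. It reasoned that the trifluoroacetyl group would make the terminal alkene carbon the most electrophilic site. To the forecaster, the best electronic match would join those two ends, so the pairing asked about would be the mismatched one. The forecaster expected the barrier to sit somewhat above that of the matched pairing. It thought that the two substituents should still keep the barrier moderate.

Then the geometry. The forecaster expected the two new bonds to form unevenly. It argued that sulfur could stabilise developing charge at its own carbon, so the bond from that carbon to the terminal alkene carbon should be the shorter one. The other new bond was expected to be longer, since the forecaster judged the carbon bearing the trifluoroacetyl group a poor acceptor. Finally, the forecaster reasoned that the alkene would be highly reactive, so the transition state should come before the midpoint of bond formation.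

That is the forecast. Now I go to the calculation.

What does the saddle point look like? The reacting atoms form a ring of six atoms there, exo, with the trifluoroacetyl carbonyl s-cis to the reacting C8-C3 double bond. I take the new bonds one at a time. The optimised structure has a C9-C8 distance of 2.42 Å at the transition state. On this distance, the forecast of 2.50 Å for C9-C8 was 0.08 Å too long, which counts as a hit. The other new bond comes next. Here I find a C1-C3 distance of 2.06 Å. The forecast of 2.15 Å for C1-C3 was 0.09 Å too long, which counts as a hit.

Lengths are one view. I want bond orders too, and I need a convention for them. I fix it once: the bond orders are of Wiberg's kind, in the IAO basis and the charges are IAO charges, at B3LYP-D3(BJ)/def2-SVP. With that fixed, the bond order of C9-C8 at the transition state, 0.28, is smaller than that of C1-C3, 0.47. How far along is each bond? By this count, C9-C8 stands at 29% of its change in bond order at the transition state, and C1-C3 stands at 47% of its change in bond order. For the pair, the two forming bonds have made 38% of their change in bond order on average. The same structure carries a synchronicity of 0.76 at the transition state. The vibration that crosses the saddle is a single imaginary frequency of 469i cm-1. Where on the path does the saddle sit, then? The blind forecast that the transition state would be early holds: the saddle point is early.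

I check the electron flow. The orbital energies say that the gap from the HOMO of partner B to the LUMO of partner A at B3LYP-D3(BJ)/def2-SVP, 6.9 eV, is larger than the gap from the HOMO of partner A to the LUMO of partner B at B3LYP-D3(BJ)/def2-SVP, 2.9 eV. At the saddle, partner A has given up 0.17 e of charge at the transition state.

Only the energies remain. I state the convention before any value: what follows is electronic energy at ωB97M-V/def2-TZVP on geometries from B3LYP-D3(BJ)/def2-SVP in the gas phase wherever nothing else is named, with each barrier counted from the separated molecules. I take the whole step, end to end. The computed change is a reaction energy of -46.4 kcal/mol in electronic energy between the separate, relaxed molecules of the two sides at ωB97M-V/def2-TZVP//B3LYP-D3(BJ)/def2-SVP in the gas phase. Then the climb. The two molecules meet a barrier in electronic energy above the separated molecules at ωB97M-V/def2-TZVP//B3LYP-D3(BJ)/def2-SVP in the gas phase that comes to 14.5 kcal/mol. As for the height, the blind forecast of 15.0 kcal/mol for the barrier in electronic energy above the separated molecules at ωB97M-V/def2-TZVP//B3LYP-D3(BJ)/def2-SVP in the gas phase was 0.5 kcal/mol too high, which counts as a hit.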